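How high is the barrier of this step, and how far does that number differ from one level of theory to another?

Begin with the two molecules as drawn. In `C=C[N:6]=[N+:1]=[N-:7]` a vinyl group sits on N6, one end of the chain of three nitrogens, and N7 at the other end carries nothing further. In `CCO[C:3]1=[CH:4]CCC1` an ethoxy group sits on C3, which is joined by a double bond to C4, and C4 carries one hydrogen; both atoms belong to a ring of five carbons. With labels on the reacting atoms, the step reads `C=C[N:6]=[N+:1]=[N-:7].CCO[C:3]1=[CH:4]CCC1>>C=C[N:6]1[N:1]=[N:7][C@@H:4]2CCC[C@:3]12OCC`.

As drawn, from left to right, this step is a 1,3-dipolar cycloaddition of an azide to an alkene.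

Reading the two sides against each other, N6-C3 and N7-C4 are the two new bonds, so N6 becomes bonded to the carbon with the ethoxy group and N7 to the carbon with the hydrogen. C3-C4 drops to a single bond, and N6-N1 drops to a single bond. At the saddle point the reacting atoms form a ring of five atoms. That saddle point and the minima on both sides were optimised at B3LYP-D3(BJ)/def2-SVP, and each other level in this answer is a single point on those geometries.

Two questions are open. How high does the saddle point stand above the separated molecules? And how far apart are the numbers from level to level?

The setting, unless another is named: electronic energy, B3LYP-D3(BJ)/def2-SVP, the gas phase, with a barrier measured from the separated molecules. For the level of the geometries, the calculation gives a barrier of 11.2 kcal/mol at B3LYP-D3(BJ)/def2-SVP in the gas phase, in electronic energy, above the separated molecules. Another basis set on the same geometries yields a barrier of 9.6 kcal/mol at B3LYP-D3(BJ)/6-31G(d)//B3LYP-D3(BJ)/def2-SVP in the gas phase, in electronic energy, above the separated molecules. Another functional with another basis set, again on those geometries, yields a barrier of 17.4 kcal/mol at M06-2X/6-311+G(d,p)//B3LYP-D3(BJ)/def2-SVP in the gas phase, in electronic energy, above the separated molecules.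

What about the two sides of the step, product against reactants? The level of the geometries has a -33.4 kcal/mol reaction energy at B3LYP-D3(BJ)/def2-SVP in the gas phase, in electronic energy, between the separate, relaxed molecules of the two sides. The other basis set on the same geometries has a -35.2 kcal/mol reaction energy at B3LYP-D3(BJ)/6-31G(d)//B3LYP-D3(BJ)/def2-SVP in the gas phase, in electronic energy, between the separate, relaxed molecules of the two sides. The remaining level has a -37.7 kcal/mol reaction energy at M06-2X/6-311+G(d,p)//B3LYP-D3(BJ)/def2-SVP in the gas phase, in electronic energy, between the separate, relaxed molecules of the two sides.

Now take each of the other levels beside the level of the geometries, in the same order. For the change of basis set, set against B3LYP-D3(BJ)/def2-SVP, B3LYP-D3(BJ)/6-31G(d)//B3LYP-D3(BJ)/def2-SVP lowers the barrier, counted from the separated molecules, by 1.6 kcal/mol; both barriers are in electronic energy in the gas phase. For the remaining level, set against B3LYP-D3(BJ)/def2-SVP, M06-2X/6-311+G(d,p)//B3LYP-D3(BJ)/def2-SVP raises the barrier, counted from the separated molecules, by 6.2 kcal/mol; both barriers are in electronic energy in the gas phase.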